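`CC(C)/[CH:8]=[S+:2]/[O-:7].COC(=O)OC[C:5]#[CH:3]>>COC(=O)OC[C:5]1=[CH:3][O:7][S:2][C@H:8]1C(C)C`

`CC(C)/[CH:8]=[S+:2]/[O-:7].COC(=O)CC[C:5]#[CH:3]>>COC(=O)CC[C:5]1=[CH:3][O:7][S:2][C@@H:8]1C(C)C`

The two reactions shown share their class: either one, taken from left to right as drawn, is a 1,3-dipolar cycloaddition of a sulfine (a thiocarbonyl oxide) to an alkyne.

The two alkynes differ in one group. In the methoxycarbonyloxy member, the methylene carbon on C5 bears the methoxycarbonyloxy group, attached through an oxygen atom; in the (methoxycarbonyl)methyl member, that methylene carbon bears the (methoxycarbonyl)methyl group, attached through a carbon atom. On the left-hand side of each reaction stand two molecules. One is the sulfine, with an isopropyl group on C8, a double bond C8-S2, and O7 on S2; S2 carries a positive formal charge and O7 a negative one. The other is the alkyne, with a triple bond C5-C3 and a hydrogen on C3. The right-hand side holds one neutral molecule with a ring of five atoms: C5, C3, O7, S2 and C8. The new bonds are C8-C5 and O7-C3. C8-S2 drops to a single bond, C5-C3 drops to a double bond, and the formal charges on S2 and O7 are gone. No bond is gone outright. On both sides the changed group stands one atom away from C5, with the methylene carbon between them; on the right-hand side it lies outside the ring.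

The structures of reactants and products were optimised once, at B3LYP-D3(BJ)/def2-SVP, and both levels use them; one definition serves both members: right-hand side less left-hand side, taken between the separate, relaxed molecules of the two sides; gas phase and electronic energy are common to the four reaction energies; lower means more negative or less positive, and a lower member is named only where the two differ by more than 1.0 kcal/mol.

The reaction energies at B3LYP/def2-SVP are -61.0 kcal/mol (the methoxycarbonyloxy member) and -55.9 kcal/mol (the (methoxycarbonyl)methyl member): the methoxycarbonyloxy member is lower in reaction energy by 5.1 kcal/mol.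

Taken at B3LYP-D3(BJ)/def2-SVP, the reaction energy is -70.7 kcal/mol in the methoxycarbonyloxy member's case and -66.8 kcal/mol in the (methoxycarbonyl)methyl member's: a difference of 3.9 kcal/mol, and the methoxycarbonyloxy member lies lower.

Subtracting the methoxycarbonyloxy member's reaction energy from the (methoxycarbonyl)methyl member's gives the energy of a formal exchange: the (methoxycarbonyl)methyl member's reaction forwards, the methoxycarbonyloxy member's backwards.

Putting B3LYP-D3(BJ)/def2-SVP in place of B3LYP/def2-SVP shifts the methoxycarbonyloxy member's reaction energy by -9.7 kcal/mol and the (methoxycarbonyl)methyl member's by -10.9 kcal/mol: the difference goes from +5.1 kcal/mol to +3.9 kcal/mol, a change of 1.2 kcal/mol.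

The count for this class covers 566 pairs built from 461 reactions: 0.7 kcal/mol is the median size of a difference's change, 8.4 kcal/mol that of a reaction energy's shift; in eight pairs out of ten the change is 1.3 kcal/mol or less; 429 pairs can be ranked at B3LYP/def2-SVP, and at B3LYP-D3(BJ)/def2-SVP the ranking is unchanged in 390, reversed in 1 and lost, as too close, in 38; that count includes this pair.

In the case of one more pair from this class, take the difference as it stands at B3LYP/def2-SVP and use that value at B3LYP-D3(BJ)/def2-SVP: eight pairs out of ten stay within 1.3 kcal/mol; the ranking is kept in 390 of 429 ranked pairs; one reaction energy alone shifts by 8.4 kcal/mol in the median, at least double the 0.7 kcal/mol of a difference; the 1.3 kcal/mol reflects how the differences scatter, not how accurate either level is.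

For this pair the rule is off by 1.2 kcal/mol, a miss within the 1.3 kcal/mol that covers eight pairs in ten; the ranking is the same both times: the methoxycarbonyloxy member lies lower at B3LYP/def2-SVP and at B3LYP-D3(BJ)/def2-SVP.

How often such an estimate holds was counted on some computed cases of the class; for further cases it may hold less often.

The def2-SVP basis is too small for the bonds of oxidised sulfur. B3LYP-D3(BJ)/def2-SVP puts the reaction energies too low: on the same geometries ωB97M-V/def2-TZVP gives -56.6 kcal/mol for the methoxycarbonyloxy member and -52.6 kcal/mol for the (methoxycarbonyl)methyl member.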